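Seeing `C[N+:3](=[CH2:7])[CH2-:2].CCOC(=O)C[C:8]#[CH:9]>>CCOC(=O)C[C:8]1=[CH:9][CH2:7][N:3](C)[CH2:2]1`, the forecaster thought of a very reactive dipole. The step drawn here, read from left to right, is a 1,3-dipolar cycloaddition of an azomethine ylide to an alkyne. Partner A is `[CH2:7]=[N+:3]([CH2-:2])C`, which bears C2, N3 and C7, and partner B is `[CH:9]#[C:8]CC(=O)OCC`, which bears C8 and C9.

The drawing is plain enough to read. N3 carries a methyl group and a formal positive charge, C2 carries a formal negative charge, and C7 is double-bonded to N3. On the other molecule, C9 is the bare end of the triple bond and holds one hydrogen, while C8 holds a methylene that leads on to the ethyl ester group. Two bonds form, C7-C9 and C2-C8, and they close a five-membered ring. C7-N3 drops to a single bond, and C9-C8 drops to a double bond. The nitrogen of the product is neutral and keeps its methyl group, and it sits in the ring opposite that double bond, flanked by C2 and C7. The ester group stays as it was, on its side chain at C8.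

To the forecaster the dipole looked unstabilized, with a methyl on nitrogen and no acceptor on either end carbon. The forecaster reasoned that its frontier orbitals should lie high. The forecaster judged the alkyne to be essentially a simple monosubstituted acetylene, because the saturated carbon would insulate the ester group from the triple bond. The forecaster argued that the ester group would neither conjugate with the triple bond nor polarize it strongly. It reasoned that the dipole would do the donating, and that the addition should come easily. The forecaster assumed that the symmetric dipole left any imbalance to the alkyne side. It reasoned that C9 should have the larger orbital coefficient, and that C7-C9 should therefore run ahead of C2-C8. It thought C2-C8 should lag somewhat, since C8 was the substituted internal carbon. The forecaster concluded that an easy and strongly exothermic ring closure should give an early transition state that resembled the reactants.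

Three questions come out of that reading: how high the barrier is, how long the two new bonds are, and how far along the step stands at the top. Take them one at a time.

How high is the step? Unless something else is named, an energy here is an electronic energy at ωB97M-V/def2-TZVP on geometries from B3LYP-D3(BJ)/def2-SVP in the gas phase and a barrier is counted from the separated molecules. Over the whole step the calculation gives a -89.1 kcal/mol reaction energy between the separate, relaxed molecules of the two sides, in electronic energy at ωB97M-V/def2-TZVP//B3LYP-D3(BJ)/def2-SVP in the gas phase. For the crossing itself, next comes a 3.5 kcal/mol barrier above the complex of the two partners, in electronic energy at ωB97M-V/def2-TZVP//B3LYP-D3(BJ)/def2-SVP in the gas phase. Measured from the separated molecules, the calculation has a -2.1 kcal/mol barrier above the separated molecules, in electronic energy at ωB97M-V/def2-TZVP//B3LYP-D3(BJ)/def2-SVP in the gas phase. The blind forecast of 9.0 kcal/mol for the barrier in electronic energy above the separated molecules at ωB97M-V/def2-TZVP//B3LYP-D3(BJ)/def2-SVP in the gas phase was 11.1 kcal/mol too high. The minus sign means that the saddle point lies below the separated molecules, which first bind to a complex 5.6 kcal/mol below them.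

Now the price of bending the two partners into shape. The electronic distortion energy of partner A at B3LYP-D3(BJ)/def2-SVP in the gas phase, 3.9 kcal/mol, is smaller than that of partner B, 6.0 kcal/mol. Set against that distortion stands an electronic interaction energy of -14.8 kcal/mol between the two distorted partners at the transition state at B3LYP-D3(BJ)/def2-SVP in the gas phase.

How long are the new bonds? The calculation locates a transition state with a single imaginary frequency of 276i cm-1. Of the stretching of the two forming bonds in the imaginary mode, C7-C9 makes up 51%. At C9, the hydrogen-bearing end of the alkyne, the optimised structure has a C7-C9 distance of 2.52 Å at the transition state. The forecast of 2.22 Å for C7-C9 was 0.30 Å too short. At C8, the substituted end, the transition state shows a C2-C8 distance of 2.54 Å. The forecast of 2.35 Å for C2-C8 was 0.19 Å too short. For scale, the product end of the path has a C7-C9 distance of 1.50 Å at the product end of the path and a C2-C8 distance of 1.51 Å.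

Lengths give one view of the top of the climb, and bond orders and charges give another. By bond order is meant the Wiberg bond order in the IAO basis, by charge the IAO charge, at B3LYP-D3(BJ)/def2-SVP. On the two end carbons of partner A, the path starts with C7 with a charge of -0.37 e at the reactant end of the path and C2 with a charge of -0.38 e. The transition state has C7 with a charge of -0.31 e at the transition state and C2 with a charge of -0.33 e. On the two alkyne carbons, the path starts with C9 with a charge of -0.23 e at the reactant end of the path and C8 with a charge of -0.03 e. The transition state has C9 with a charge of -0.26 e at the transition state and C8 with a charge of -0.06 e.

How far along is the step at the top? The new bonds show a C7-C9 bond order of 0.20 and a C2-C8 bond order of 0.18. The older bonds show a C9-C8 bond order of 2.66, a C7-N3 bond order of 1.36 and an N3-C2 bond order of 1.35. C7-C9 has covered 17% of the way to its product bond order, and C2-C8 has covered 16% of the way to its product bond order. At the transition state, C7-C9 and C2-C8 are about equally far along. Over the whole route, along the path C7-C9 and C2-C8 change together, and the path has a single stage. On average the two forming bonds stand at 17% of their change in bond order at the transition state. The blind forecast that the transition state would be early holds: the transition state is early.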